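Notes to self on this step: `O=C(C(F)(F)F)[c:2]1[c:11]([O:4][CH2:8][CH:5]=[CH2:6])cc[cH:9][cH:10]1>>O=C(C(F)(F)F)[C@:2]1([CH2:6][CH:5]=[CH2:8])[C:11](=[O:4])C=C[CH:9]=[CH:10]1`.

Seeing these structures the forecaster thought that the trifluoroacetyl group would block the ring position that the allyl end has to reach. What the drawing gives: C2 bears the trifluoroacetyl group, C11 bears O4, and O4 is joined through C8 and C5 to C6, the end carbon of the allyl chain. C2-C6 forms and O4-C8 breaks. C11-O4 rises to a double bond, C8-C5 rises to a double bond and C5-C6 drops to a single bond. In the product C2 carries both the trifluoroacetyl group and the allyl chain, and the six-membered carbon ring holds a ketone at C11.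

As drawn, from left to right, this step is a Claisen-type [3,3]-sigmatropic rearrangement of an allyl vinyl or allyl aryl ether, sulfide or amine.

The forecaster reasoned that the blocked product would have no hydrogen shift open to it and would stay a quaternary ketone. Such a product would sit well above the ether, and the forecaster concluded that the step would be uphill. That should push the transition state toward the product side and should raise the barrier. The ring would give up its original stabilization, and the forecaster expected a further cost for building a quaternary centre beside a strongly withdrawing ketone. The trifluoroacetyl group was thought to pull density out of the ring. That should make C2 a weaker nucleophile toward C6. The forecaster reasoned that each of these penalties would add to the barrier. The forecaster pictured a somewhat dissociative chair in which the oxygen-carbon bond would stretch further than the new carbon-carbon bond would form. The forecaster concluded that a stretched breaking bond, a partly made forming bond and an uphill step would make the transition state late rather than central.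

Now the energies. Here the level is B3LYP-D3(BJ)/def2-TZVP//B3LYP-D3(BJ)/def2-SVP in the gas phase, energies are told in free energy (low modes after Grimme, 1 M) and a barrier is measured from the minimum at the reactant end of the path, save where something else is named. For the whole step the calculation gives a reaction energy of 13.8 kcal/mol in free energy (low modes after Grimme, 1 M) between the minima at the two ends of the path at B3LYP-D3(BJ)/def2-TZVP//B3LYP-D3(BJ)/def2-SVP in the gas phase. And the climb itself? The barrier in free energy (low modes after Grimme, 1 M) above the minimum at the reactant end of the path in the gas phase, always with the saddle point and the minima on both sides as optimised at B3LYP-D3(BJ)/def2-SVP, comes to 32.8 kcal/mol at B3LYP-D3(BJ)/def2-SVP, 31.4 kcal/mol at B3LYP-D3(BJ)/6-31G(d), 38.3 kcal/mol at ωB97M-V/def2-TZVP, 39.2 kcal/mol at ωB97X-D/def2-TZVP and 31.6 kcal/mol at B3LYP-D3(BJ)/def2-TZVP. The blind forecast of 36.0 kcal/mol for the barrier in free energy (low modes after Grimme, 1 M) above the minimum at the reactant end of the path at B3LYP-D3(BJ)/def2-TZVP//B3LYP-D3(BJ)/def2-SVP in the gas phase turned out 4.4 kcal/mol too high.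

On to the geometry. The path has a single stage. In the optimised transition state the six ring atoms C2, C11, O4, C8, C5 and C6 lie roughly as in the chair form of cyclohexane. For the new carbon-carbon bond, the path ends with C2-C6 at 1.57 Å at the product end of the path, and the saddle region has C2-C6 at 2.22 Å at the transition state. The forecast of 2.15 Å for C2-C6 turned out 0.07 Å too short, which counts as a hit. The carbon-oxygen bond that breaks begins with O4-C8 at 1.42 Å at the reactant end of the path, and the computed structure at the top has O4-C8 at 2.26 Å at the transition state. The forecast of 2.05 Å for O4-C8 turned out 0.21 Å too short.

Next the electrons. Bond orders are Wiberg bond orders in the IAO basis and charges are IAO charges, at B3LYP-D3(BJ)/def2-SVP. Along the oxygen and allyl part the transition state carries a bond order of 1.52 for C11-O4 at the transition state, a bond order of 1.57 for C8-C5 and a bond order of 1.39 for C5-C6. In the six-membered carbon ring the bonds stand at a bond order of 1.12 for C2-C11, a bond order of 1.20 for C10-C2 and a bond order of 1.62 for C9-C10. The two bonds that form and break stand at a bond order of 0.35 for C2-C6 and a bond order of 0.21 for O4-C8. O4 goes from -0.32 e on O4 at the reactant end of the path to -0.45 e on O4 at the transition state. C8 goes from -0.04 e on C8 at the reactant end of the path to -0.15 e on C8 at the transition state.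

How far have the two bonds come? C2-C6 has covered 38% of the way to its product bond order, and O4-C8 has covered 77% of the way to its product bond order. O4-C8 is further along than C2-C6 at the transition state. The two forming and breaking bonds have made 58% of their change in bond order on average at the transition state. The blind forecast that the transition state would be late does not hold: this is a central transition state.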